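The question is which bonds change between the labelled atoms of this step, and what barrier the calculation gives it. In `CC(=O)c1cccc([C:3]#[N+:5][S-:9])c1.CO[CH:6]=[CH2:7]>>CO[C@H:6]1[C:3](c2cccc(C(C)=O)c2)=[N:5][S:9][CH2:7]1`, a benzene ring stands on C3 and a methoxy group on C6. The step drawn here, read from left to right, is a 1,3-dipolar cycloaddition of a nitrile sulfide to an alkene. In the first reactant, C3 is joined by a triple bond to N5, and N5 by a single bond to S9; N5 carries the formal positive charge and S9 the formal negative one. The benzene ring bears an acetyl group in the meta position, with one ring carbon between the carbon bonded to C3 and the carbon bonded to the acetyl group. The second reactant is methyl vinyl ether: C6 and C7 share a double bond, C6 also carries one hydrogen, and C7 is a methylene end. Two bonds form: C3-C6 joins the nitrile carbon to the carbon bearing the methoxy group, and S9-C7 joins the sulfur to the methylene end. C6-C7 drops to a single bond, and C3-N5, triple in the reactant, is drawn double in the product. N5 and S9 carry no formal charge in the product. The product holds a five-membered ring of three carbons, one nitrogen and one sulfur. C6 is a stereocentre there, drawn with one defined configuration. Barriers are heights above the separated molecules; barriers are told in electronic energy, at B3LYP-D3(BJ)/def2-SVP; a solvent model enters by single points alone, on the geometries optimised in the gas phase. From the gas phase to a conductor-like polarizable continuum model of toluene this step's barrier goes from 7.1 kcal/mol to 8.9 kcal/mol; that makes a shift of +1.8 kcal/mol. Across the 570 steps counted in this class, the median of the shifts is +1.4 kcal/mol, and +0.9 kcal/mol to +2.3 kcal/mol is the span of eight in ten; this step is one of the counted; it lies within that span. For a further step that belongs to this class, add 1.4 kcal/mol to its barrier in the gas phase to estimate the one in the conductor-like model of toluene; that estimate has a margin of 0.9 kcal/mol, the span's greatest distance from the median; the margin speaks of the shift alone and leaves open whether the continuum model is right; the margin of this class is larger than half of its median shift (0.9 kcal/mol against 1.4 kcal/mol): in eight of ten counted steps the barrier shifts the same way, by +0.9 kcal/mol at one end and +2.3 kcal/mol at the other. This step's barrier by the rule is 7.1 kcal/mol plus 1.4 kcal/mol, which is 8.5 kcal/mol, while the conductor-like model of toluene gives 8.9 kcal/mol; the two lie 0.4 kcal/mol apart, inside the margin; the barrier in the gas phase, left as it is, lies 1.8 kcal/mol from the value computed in the conductor-like model of toluene.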